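In `C=C/[CH:8]=[N+:6](/C)[O-:3].FC(F)(F)[C:2]#[CH:9]>>C=C[C@H:8]1[N:6](C)[O:3][CH:9]=[C:2]1C(F)(F)F`, the bonds that have to be made are C8-C2 and O3-C9, and none has to be broken outright. As drawn, from left to right, this step is a 1,3-dipolar cycloaddition of a nitrone to an alkyne. The nitrone brings three of the reacting atoms in a chain: C8, N6 and O3. C8 is a carbon with one hydrogen and a vinyl group, and it is joined to N6 by a double bond. N6 carries a methyl group and a formal positive charge. O3, bound to N6 by a single bond, carries a formal negative charge. The vinyl group stands outside the reaction as drawn: its two carbons have no label, and its double bond is still there in the product. The alkyne brings the other two reacting atoms, C2 and C9, joined by a triple bond. C2 carries the trifluoromethyl group, and C9 is the terminal carbon with one hydrogen. The pairing as drawn joins the nitrone carbon C8 to C2, the alkyne carbon with the trifluoromethyl group, and joins the oxygen O3 to the terminal carbon C9. In the same step C8-N6 drops to a single bond, and C2-C9 drops from a triple bond to a double bond. At the saddle point the reacting atoms C8, N6, O3, C9 and C2 form a ring of five atoms. The product holds a new five-membered ring with one double bond in it, between C2 and C9, and it carries no formal charges. C8 is now a stereocentre, drawn with one configuration, and bears its hydrogen, the vinyl group, N6 and C2. B3LYP-D3(BJ)/def2-SVP for energies, geometries and harmonic frequencies alike, ideal gases at 298.15 K and 1 atm each; in this class two molecules meet at the saddle point, and barriers count from the separated molecules. The Gibbs free energy of activation is the electronic barrier plus the changes in zero-point energy and thermal enthalpy, plus the entropy term, which is minus the temperature times the change in entropy. In electronic energy 4.6 kcal/mol, in free energy 16.9 kcal/mol: this reaction's correction comes to +12.3 kcal/mol. By itself the entropy term is +11.7 kcal/mol: two molecules that moved freely are one unit at the saddle point, and that motion is now vibration. Four in five of 201 counted reactions of the class show a correction from +12.0 kcal/mol to +14.2 kcal/mol, median +13.1 kcal/mol; here it lies inside that range. For a further reaction of the class: its electronic barrier plus 13.1 kcal/mol, margin 1.1 kcal/mol: enough in at least four of five counted reactions. This reaction's own sum, 17.7 kcal/mol, misses the computed 16.9 kcal/mol by 0.8 kcal/mol: inside the margin.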